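`C[C:1]([CH3:3])=[C:8](C)[N-:6][N+:5]#[C:2]c1ccco1`

A furan ring is bonded to C2, and methyl groups surround the far end of the chain in the reaction `C[C:1]([CH3:3])=[C:8](C)[N-:6][N+:5]#[C:2]c1ccco1>>C[C:1](=[CH2:3])/[C:8](C)=[N:6]\[N:5]=[CH:2]\c1ccco1`. C2 is drawn triple-bonded to N5, which bears the positive formal charge, while the neighbouring N6 bears the negative one. N6 is attached to C8, which holds a methyl group and a double bond to C1. C1 carries two methyl groups, and the carbon of one of them, C3, holds the hydrogen H3. H3-C3 breaks and H3-C2 forms. C3-C1 rises to a double bond, C8-N6 rises to a double bond, and C1-C8 drops to a single bond. N5-C2 is drawn triple on the left and double on the right. As drawn, from left to right, this step is a [1,6] shift of hydrogen from a methyl group, cis to the dipole on the far carbon of the vinyl group, to the nitrile carbon of an N-vinyl nitrile imine, giving an azine. This shift is one of two rival steps of this nitrile imine, and this calculation does not show it to beat the other, ring closure to a 4H-pyrazole.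

How high does the saddle point of this step stand? How does that height change from one kind of energy to the next, and from which zero is it counted? The energies below take the setting, unless another is named: electronic energy, ωB97M-V/def2-TZVP//B3LYP-D3(BJ)/def2-SVP, the gas phase, with a barrier measured from the reactant at its lowest located minimum. The calculation places the saddle point at a 25.0 kcal/mol barrier at ωB97M-V/def2-TZVP//B3LYP-D3(BJ)/def2-SVP in the gas phase, in electronic energy, above the reactant at its lowest located minimum. Zero-point energy enters next, and the same saddle point comes out with a 22.1 kcal/mol barrier at ωB97M-V/def2-TZVP//B3LYP-D3(BJ)/def2-SVP in the gas phase, in electronic energy with zero-point energy, above the reactant at its lowest located minimum. The enthalpy of activation is the difference in enthalpy between the saddle point and the reactant, with thermal energy included. For this quantity the step has a 21.3 kcal/mol barrier at ωB97M-V/def2-TZVP//B3LYP-D3(BJ)/def2-SVP in the gas phase, in enthalpy, above the reactant at its lowest located minimum. Free energy in its harmonic form gives a 23.8 kcal/mol barrier at ωB97M-V/def2-TZVP//B3LYP-D3(BJ)/def2-SVP in the gas phase, in free energy (harmonic, 1 atm), above the reactant at its lowest located minimum. With the low modes treated after Grimme, free energy gives a 23.2 kcal/mol barrier at ωB97M-V/def2-TZVP//B3LYP-D3(BJ)/def2-SVP in the gas phase, in free energy (low modes after Grimme, 1 atm), above the reactant at its lowest located minimum. The standard state is the remaining variable. For the harmonic treatment the calculation arrives at a 23.8 kcal/mol barrier at ωB97M-V/def2-TZVP//B3LYP-D3(BJ)/def2-SVP in the gas phase, in free energy (harmonic, 1 M), above the reactant at its lowest located minimum. With the low modes after Grimme it arrives at a 23.2 kcal/mol barrier at ωB97M-V/def2-TZVP//B3LYP-D3(BJ)/def2-SVP in the gas phase, in free energy (low modes after Grimme, 1 M), above the reactant at its lowest located minimum.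

From where is the count taken? The minimum at the reactant end of the path is a starting point of its own. Counted from there, the same saddle point has a 22.1 kcal/mol barrier at ωB97M-V/def2-TZVP//B3LYP-D3(BJ)/def2-SVP in the gas phase, in electronic energy, above the minimum at the reactant end of the path.

Where does the step lead? The path ends at the azine `C=C(C)/C(C)=N\N=C\c1ccco1`. The step has a -24.2 kcal/mol reaction energy at B3LYP-D3(BJ)/def2-SVP in the gas phase, in electronic energy, between the minima at the two ends of the path. It has a -30.3 kcal/mol reaction energy at ωB97M-V/def2-TZVP//B3LYP-D3(BJ)/def2-SVP in the gas phase, in electronic energy, between the minima at the two ends of the path.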